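`C[CH:4]1[NH:5][NH:3][CH2:6][CH:8]1C`

Five atoms make up the ring in which the bonds change at the saddle point: C4, N5, N3, C6 and C8. In the starting material `C[CH:4]1[NH:5][NH:3][CH2:6][CH:8]1C` these same atoms are all joined by single bonds. C4 and C8 each carry a methyl group, N5 and N3 each carry a hydrogen, and C6 is a plain methylene.

The step takes this molecule apart into two fragments, written out as `C[CH:4]1[NH:5][NH:3][CH2:6][CH:8]1C>>[H]/[N:5]=[NH+:3]/[CH2-:6].C/[CH:4]=[CH:8]\C`. Two bonds break: C8-C6 is lost and C4-N5 is lost. What stays joined falls into two sets. C4 and C8 remain bonded to each other, and C8-C4 rises to a double bond, which gives the alkene `C/C=C\C`. The other three atoms, N5, N3 and C6, stay in a chain and leave as `[H]/[N:5]=[NH+:3]/[CH2-:6]`. In that fragment N5-N3 rises to a double bond, N3 is drawn with a positive formal charge and C6 with a negative one.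

For somebody who wants to use such a number, the open questions are practical ones. How high is the barrier for taking the molecule apart this way? How does the figure change when the same stationary points are evaluated at another level? And what does the reaction energy look like at each of them?

A word on conventions comes before any energy: the level is B3LYP-D3(BJ)/def2-SVP in the gas phase and the energies are given in electronic energy, unless something else is named; a barrier is counted from the minimum at the reactant end of the path.

With the geometries settled, the climb from `CC1CNNC1C` to the saddle point is a 52.2 kcal/mol barrier in electronic energy above the minimum at the reactant end of the path at B3LYP-D3(BJ)/def2-SVP in the gas phase. The dispersion term can be checked separately, and at B3LYP-D3(BJ)/def2-SVP, in electronic energy, the D3(BJ) dispersion term moves the barrier, counted from the minimum at the reactant end of the path, by 0.6 kcal/mol, which counts as about the same. Across the whole series of levels, with the saddle point and the minima on both sides kept as optimised at B3LYP-D3(BJ)/def2-SVP, the barrier in electronic energy above the minimum at the reactant end of the path in the gas phase comes to 52.2 kcal/mol at B3LYP-D3(BJ)/def2-SVP, 52.8 kcal/mol at B3LYP/def2-SVP, 59.5 kcal/mol at M06-2X/def2-TZVP and 61.2 kcal/mol at ωB97M-V/def2-TZVP.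

Now the energy of the reaction itself, from the starting material to the two fragments. The geometry's own level yields a reaction energy in electronic energy between the minima at the two ends of the path at B3LYP-D3(BJ)/def2-SVP in the gas phase that comes to 39.8 kcal/mol. Leaving the dispersion term out, the calculation has a reaction energy in electronic energy between the minima at the two ends of the path at B3LYP/def2-SVP//B3LYP-D3(BJ)/def2-SVP in the gas phase that comes to 37.9 kcal/mol. Next in the series stands a reaction energy in electronic energy between the minima at the two ends of the path at M06-2X/def2-TZVP//B3LYP-D3(BJ)/def2-SVP in the gas phase that comes to 45.1 kcal/mol. The fourth level returns a reaction energy in electronic energy between the minima at the two ends of the path at ωB97M-V/def2-TZVP//B3LYP-D3(BJ)/def2-SVP in the gas phase that comes to 47.0 kcal/mol.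

What remains is how each of the two other levels moves the barrier against the level of the geometry. For the first of them, in electronic energy in the gas phase, the change from B3LYP-D3(BJ)/def2-SVP to M06-2X/def2-TZVP//B3LYP-D3(BJ)/def2-SVP raises the barrier, counted from the minimum at the reactant end of the path, by 7.3 kcal/mol. For the second, in electronic energy in the gas phase, the change from B3LYP-D3(BJ)/def2-SVP to ωB97M-V/def2-TZVP//B3LYP-D3(BJ)/def2-SVP raises the barrier, counted from the minimum at the reactant end of the path, by 9.0 kcal/mol.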